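In `Cl[C:4](=[CH2:8])[CH:3]=[O:9]` the chlorine sits on C4, which carries the methylene end C8 and the aldehyde carbon C3 with its oxygen O9. In `CCO[CH:6]=[CH2:5]` the ethoxy group sits on C6, next to the methylene end C5. The drawn product `CCO[C@@H:6]1[O:9][CH:3]=[C:4](Cl)[CH2:8][CH2:5]1` is a six-membered ring. C8-C5 forms and O9-C6 forms, while C4-C3 rises to a double bond. C8-C4, C3-O9 and C5-C6 each appear as single bonds in the product. At the transition state the reacting atoms form a ring of six atoms, in the exo arrangement.

The forecaster reasoned that chlorine and carbonyl make the four-atom partner poor in electrons. It reasoned that the ethoxy oxygen makes the vinyl ether the matching rich partner. This match was expected to bring the barrier below that of an all-carbon cycloaddition, although reaching the reactive shape and giving up conjugation should cost something. For the reaction energy the forecaster argued that two pi bonds are traded for two sigma bonds in a ring thought to be relaxed, so the step should release energy. The forecaster thought that the conjugation given up in both partners would temper that release.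

A convention comes before any energy: unless something else is named, an energy here is an electronic energy at ωB97M-V/def2-TZVP on geometries from B3LYP-D3(BJ)/def2-SVP in the gas phase, and a barrier is counted from the separated molecules. For this saddle point the calculation gives a barrier in electronic energy above the separated molecules at ωB97M-V/def2-TZVP//B3LYP-D3(BJ)/def2-SVP in the gas phase that comes to 16.5 kcal/mol. The blind forecast of 15.0 kcal/mol for the barrier in electronic energy above the separated molecules at ωB97M-V/def2-TZVP//B3LYP-D3(BJ)/def2-SVP in the gas phase was 1.5 kcal/mol too low, which counts as a hit. On the energy of the whole step, the blind forecast of -26.0 kcal/mol for the reaction energy in electronic energy between the separate, relaxed molecules of the two sides at ωB97M-V/def2-TZVP//B3LYP-D3(BJ)/def2-SVP in the gas phase was 10.5 kcal/mol too high.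

The same saddle point carries other numbers once the kind of energy is changed. With the vibrational ground state included, going from electronic energy to electronic energy with zero-point energy at B3LYP-D3(BJ)/def2-SVP in the gas phase raises the barrier, counted from the separated molecules, by 1.8 kcal/mol. One kind further, going from electronic energy to enthalpy at B3LYP-D3(BJ)/def2-SVP in the gas phase raises the barrier, counted from the separated molecules, by 1.2 kcal/mol. The free energy comes next, with a barrier in free energy (harmonic, 1 atm) above the separated molecules at ωB97M-V/def2-TZVP//B3LYP-D3(BJ)/def2-SVP in the gas phase that comes to 30.8 kcal/mol. Treating the low modes after Grimme leads to a barrier in free energy (low modes after Grimme, 1 atm) above the separated molecules at ωB97M-V/def2-TZVP//B3LYP-D3(BJ)/def2-SVP in the gas phase that comes to 31.6 kcal/mol. The standard state of a free energy fixes the pressure or concentration at which every species is counted, and for dissolved species the usual choice is unit molar concentration. With that choice the optimised structures yield a barrier in free energy (harmonic, 1 M) above the separated molecules at ωB97M-V/def2-TZVP//B3LYP-D3(BJ)/def2-SVP in the gas phase that comes to 28.9 kcal/mol.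

The remaining choice is the starting point of the count. The two partners form a complex ahead of the saddle point, and from it one finds a barrier in electronic energy above the complex of the two partners at ωB97M-V/def2-TZVP//B3LYP-D3(BJ)/def2-SVP in the gas phase that comes to 19.1 kcal/mol. At the level of the geometries, counted from the complex of the two partners the barrier in electronic energy at B3LYP-D3(BJ)/def2-SVP in the gas phase is 4.8 kcal/mol higher than counted from the separated molecules. The depth of the complex is no sharp number here: in a double-zeta basis close partners borrow each other's basis functions, and that lowers both the complex and the transition state by a few kcal/mol against the separated molecules.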